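What happens in this step, `[H]/N=[C:8](\C)[N:4](C)N.N[CH:9]=[CH2:7]>>[H]/N=[C:8](\C)[C@H:9](N)[CH2:7][N:4](C)N`, and what does its barrier come to in two kinds of calculation?

Begin with the groups at the reacting atoms as drawn. In `[H]/N=[C:8](\C)[N:4](C)N`, C8 carries a methyl group and a doubly bonded imine nitrogen with its hydrogen, and its single bond runs to N4, which carries a methyl group and an amino group. In `[CH2:7]=[CH:9]N`, a two-carbon alkene, C9 carries an amino group and one hydrogen, and C7 is the methylene end of the double bond. The bonds that change in this step: a carbon-carbon bond forms, a carbon-nitrogen bond forms, a carbon-nitrogen bond breaks and a carbon-carbon double bond becomes a single bond; the members of its class, steps that start from two molecules, drawn from a public data set and recomputed here, share this pattern. The sorting looks at the changing bonds and at which of them share an atom, at nothing beyond in the molecules; the members hold up to 10 non-hydrogen atoms.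

Now put the labels on those four changes. C8-C9 forms, joining the imine carbon to the alkene carbon with the amino group. N4-C7 forms, joining the nitrogen to the methylene end. N4-C8 breaks, detaching N4 from the imine carbon. C9-C7 drops to a single bond. At the saddle point the reacting atoms C8, C9, C7 and N4 form a ring of four atoms. The product `[H]/N=[C:8](\C)[C@H:9](N)[CH2:7][N:4](C)N` is a single molecule with a two-carbon link, C9 then C7, between C8 and N4. C8 now bears C9 in place of N4, C9 is a stereocentre bearing C8, C7, an amino group and one hydrogen, and C7 is a methylene group between C9 and N4.

The geometries come from B3LYP-D3(BJ)/def2-SVP; the barriers, electronic energies in the gas phase, count from the separated molecules. 59.0 kcal/mol at M06-2X/def2-TZVP, 58.9 kcal/mol at ωB97M-V/def2-TZVP: this step's barrier moves by -0.1 kcal/mol between the two. The 217 steps of its class computed alike show -0.9 kcal/mol in the median for that change, eight of ten between -2.0 kcal/mol and +0.2 kcal/mol: this step lies inside that span. Here the allowance outweighs the class's median move, -0.9 kcal/mol; for a next step of this class computed alike, add the class's median to its barrier at M06-2X/def2-TZVP and allow 1.1 kcal/mol either way for the barrier at ωB97M-V/def2-TZVP: it held in eight of ten or more of these steps. Two distances for this step: 0.1 kcal/mol between its barriers at M06-2X/def2-TZVP and at ωB97M-V/def2-TZVP as they stand, 0.8 kcal/mol once the median is added (58.1 kcal/mol): the latter is within the allowance; on this step the median added makes the miss larger, not smaller. The 217 steps counted include this step.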